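Let us start with what the drawing tells us. The furan `Br[c:8]1[cH:1][cH:2]o[cH:3]1` carries bromine on C8, next to C3, and both C2 and C3 are bonded to the ring oxygen. The enal `O=C/[CH:5]=[CH:6]/Cl` has the aldehyde group on C5 and chlorine on C6. The new bonds are C2-C6 and C3-C5, so a bicycle with an oxygen bridge results, `O=C[C@@H]1[C@@H](Cl)[C@@H]2C=C(Br)[C@H]1O2`. At the saddle point the reacting atoms make a ring of six, in the endo arrangement, with the aldehyde's carbonyl group s-cis to the C5-C6 double bond.

What would we say before any number? The forecaster reasoned that the aldehyde group should ease the climb relative to a bare alkene. It thought that the chlorine would help only slightly, and that the bromine would make the furan a slightly poorer diene. To the forecaster the main point was the ring stabilisation that the furan would have to give up, which should keep the climb moderate and the energy release smaller than for an ordinary diene.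

Now we need a convention: the level is ωB97M-V/def2-TZVP//B3LYP-D3(BJ)/def2-SVP in the gas phase and the energies are given in electronic energy, unless something else is named; a barrier is counted from the separated molecules. For this saddle point we write down a barrier in electronic energy above the separated molecules at ωB97M-V/def2-TZVP//B3LYP-D3(BJ)/def2-SVP in the gas phase that comes to 19.5 kcal/mol. On the height of the climb, the blind forecast of 19.0 kcal/mol for the barrier in electronic energy above the separated molecules at ωB97M-V/def2-TZVP//B3LYP-D3(BJ)/def2-SVP in the gas phase came out 0.5 kcal/mol too low, which counts as a hit. The blind forecast of -12.0 kcal/mol for the reaction energy in electronic energy between the separate, relaxed molecules of the two sides at ωB97M-V/def2-TZVP//B3LYP-D3(BJ)/def2-SVP in the gas phase came out 2.2 kcal/mol too high.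

Next we walk through the kinds of energy. Zero-point energy is the vibrational energy that a molecule keeps even in its lowest state. With it included we have a barrier in electronic energy with zero-point energy above the separated molecules at ωB97M-V/def2-TZVP//B3LYP-D3(BJ)/def2-SVP in the gas phase that comes to 20.7 kcal/mol. The enthalpy version is a barrier in enthalpy above the separated molecules at ωB97M-V/def2-TZVP//B3LYP-D3(BJ)/def2-SVP in the gas phase that comes to 20.0 kcal/mol. Then comes the free energy, where the calculation finds a barrier in free energy (harmonic, 1 atm) above the separated molecules at ωB97M-V/def2-TZVP//B3LYP-D3(BJ)/def2-SVP in the gas phase that comes to 34.1 kcal/mol. Treating the low modes differently, we get a barrier in free energy (low modes after Grimme, 1 atm) above the separated molecules at ωB97M-V/def2-TZVP//B3LYP-D3(BJ)/def2-SVP in the gas phase that comes to 34.6 kcal/mol. Changing the standard state, we arrive at a barrier in free energy (harmonic, 1 M) above the separated molecules at ωB97M-V/def2-TZVP//B3LYP-D3(BJ)/def2-SVP in the gas phase that comes to 32.2 kcal/mol.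

Now the same geometries at other levels: on the geometries optimised at B3LYP-D3(BJ)/def2-SVP, the saddle point's and those of the minima on both sides, the barrier in electronic energy above the separated molecules in the gas phase comes to 15.0 kcal/mol at B3LYP-D3(BJ)/def2-SVP, 16.1 kcal/mol at M06-2X/6-31G(d), 15.3 kcal/mol at PBE0-D3(BJ)/def2-TZVP and 19.5 kcal/mol at ωB97M-V/def2-TZVP. Against the geometry's own level, in electronic energy in the gas phase, the change from B3LYP-D3(BJ)/def2-SVP to M06-2X/6-31G(d)//B3LYP-D3(BJ)/def2-SVP raises the barrier, counted from the separated molecules, by 1.1 kcal/mol. Likewise, in electronic energy in the gas phase, the change from B3LYP-D3(BJ)/def2-SVP to PBE0-D3(BJ)/def2-TZVP//B3LYP-D3(BJ)/def2-SVP moves the barrier, counted from the separated molecules, by 0.4 kcal/mol, which counts as about the same.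

The media remain. For acetonitrile, going from the gas phase to the SMD (solvation model based on density) continuum model of acetonitrile at B3LYP-D3(BJ)/def2-SVP, in electronic energy, moves the barrier, counted from the separated molecules, by 0.4 kcal/mol, which counts as about the same. For toluene, going from the gas phase to the SMD (solvation model based on density) continuum model of toluene at B3LYP-D3(BJ)/def2-SVP, in electronic energy, moves the barrier, counted from the separated molecules, by 0.0 kcal/mol, which counts as about the same.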